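The question is which bonds change in the step `CC(C)(c1cccc(Cl)c1)[C:2]#[CH:5].C[S:3][OH:9]>>CC(C)(c1cccc(Cl)c1)[C:2](=[CH2:5])[S@@:3](C)=[O:9]`, how far each has come at the transition state, and how high the barrier is.

C2 is the inner carbon of a terminal alkyne. It is bonded to a quaternary carbon that carries two methyl groups and a meta-chlorophenyl ring. C5 is the terminal alkyne carbon and carries its own hydrogen. On the other molecule, S3 carries a methyl group and O9, and O9 carries H9. The step drawn here, read from left to right, is a syn addition of a sulfenic acid to an alkyne over five centres, giving the vinyl sulfoxide. Partner A is `[CH:5]#[C:2]C(C)(C)c1cccc(Cl)c1`, which bears C2 and C5, and partner B is `C[S:3][OH:9]`, which bears S3, H9 and O9.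

Two bonds form, C5-H9 and C2-S3, and one breaks, O9-H9. The triple bond C5-C2 is drawn as a double bond in the product, where C5 is a methylene end and S3 is the sulfoxide sulfur, doubly bonded to O9. How long are the three reacting bonds at the saddle point? The optimised structure has 1.46 Å for C5-H9 and 2.37 Å for C2-S3 and 1.15 Å for O9-H9 at the transition state. Partner B starts with an O9-H9 distance of 0.98 Å at the reactant end of the path. The product has a C5-H9 distance of 1.10 Å at the product end of the path and a C2-S3 distance of 1.85 Å.

How far has each bond come? By bond order is meant the Wiberg bond order in the IAO basis, by charge the IAO charge, at B3LYP-D3(BJ)/def2-SVP. The bond order of C5-H9 at the transition state, 0.36, and that of C2-S3, 0.39, are about the same. The bond being broken stands at O9-H9 with a bond order of 0.52 at the transition state, and the alkyne unit shows C5-C2 with a bond order of 2.35. The three forming and breaking bonds have made 41% of their change in bond order on average, and the saddle point is central.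

What about the hydrogen in transit? O9-H9 and C5-H9 are about equally far along at the transition state. Along the path O9-H9 and C5-H9 change together, and the path runs in one stage.

Which partner gives electrons? The gap from the HOMO of partner B to the LUMO of partner A at B3LYP-D3(BJ)/def2-SVP, 5.5 eV, is smaller than the gap from the HOMO of partner A to the LUMO of partner B at B3LYP-D3(BJ)/def2-SVP, 6.7 eV. In the calculation, partner B has given up 0.17 e of charge at the transition state, and partner A has taken up 0.17 e of charge at the transition state.

How high is the climb, and where does the step end? What follows is electronic energy at ωB97M-V/def2-TZVP on geometries from B3LYP-D3(BJ)/def2-SVP in the gas phase wherever nothing else is named, with each barrier counted from the separated molecules. The calculation gives a 9.5 kcal/mol barrier above the separated molecules, in electronic energy at ωB97M-V/def2-TZVP//B3LYP-D3(BJ)/def2-SVP in the gas phase. The step closes with a reaction energy between the separate, relaxed molecules of the two sides, in electronic energy at ωB97M-V/def2-TZVP//B3LYP-D3(BJ)/def2-SVP in the gas phase that comes to -30.9 kcal/mol.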